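Start with the groups that sit on and next to the reacting atoms in `C/[N+:5]([CH2-:4])=[CH:2]\[C:3](C)=O.C[C:6]#[C:9]Br>>C[N:5]1[CH2:4][C:6](C)=[C:9](Br)[C@H:2]1[C:3](C)=O`. As drawn, from left to right, this step is a 1,3-dipolar cycloaddition of an azomethine ylide to an alkyne. What is the first molecule, `[CH2-:4]/[N+:5](C)=[CH:2]/[C:3](C)=O`? You read a chain of three atoms: C4, N5 and C2. N5 carries a methyl group and a formal positive charge, and it is double-bonded to C2. C4 is a methylene end with a formal negative charge. C2 bears one hydrogen and an acetyl group, whose carbonyl carbon is C3. And the second molecule, `C[C:6]#[C:9]Br`? It is an alkyne with a methyl group on C6 and a bromine on C9. Which bonds change? Two bonds form: C2-C9 and C4-C6. C6-C9, a triple bond in the alkyne, is a double bond in the product, `C[C:3](=O)[C@@H:2]1[C:9](Br)=[C:6](C)[CH2:4][N:5]1C`, and C2-N5, a double bond in the ylide, becomes a single bond. Now you can count a five-membered ring of N5, C4, C6, C9 and C2. The bromine-bearing C9 is bonded to C2, the carbon with the acetyl group, and the methyl-bearing C6 is bonded to C4. N5 has no formal charge in the product, and C2 is a stereocentre, drawn as one configuration. One level serves throughout, B3LYP-D3(BJ)/def2-SVP, and the energies are electronic; a solvent model enters by single points alone, on the geometries optimised in the gas phase; every barrier is taken from the separated molecules. In the gas phase this step's barrier is 2.8 kcal/mol; in a conductor-like polarizable continuum model of toluene it is 3.9 kcal/mol: the change of medium shifts the barrier by +1.1 kcal/mol. In the class as counted, 142 steps, this change of medium moves the barrier by +1.4 kcal/mol in the median; +1.0 kcal/mol to +1.7 kcal/mol covers eight of ten steps; this step, itself counted, lies within that span. Should a further step of the class come up, the estimate of the barrier in the conductor-like model of toluene is the value in the gas phase plus 1.4 kcal/mol; the margin that goes with the estimate is 0.4 kcal/mol (so far does the span reach from its median); the margin tells how well the one medium's barrier can stand in for the other's, nothing on the continuum model's accuracy. Carried out on this step, the rule gives 2.8 kcal/mol plus 1.4 kcal/mol, that is 4.2 kcal/mol, and the calculation in the conductor-like model of toluene has 3.9 kcal/mol; the gap, 0.3 kcal/mol, lies inside the margin; with nothing added the gap would be 1.1 kcal/mol.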